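Which bonds have to be made and broken in `COc1cccc([C:8]2=[C:1](Cl)[C@@H:2]3CC[C@H:5]2[C:6]3=[O:4])c1>>COc1cccc([C:8]2=[CH:5]CC[CH:2]=[C:1]2Cl)c1.[C-:6]#[O+:4]`? C2-C6 and C5-C6 break, and the drawing shows no new bond between atoms that were apart. The step drawn here, read from left to right, is a cheletropic loss of carbon monoxide from a cyclic ketone to a diene.

What is the reactant? It is a bridged bicyclic ketone. A six-membered carbocycle runs through C8, C1, C2, two methylene groups and C5, and the carbonyl carbon C6 spans that ring as a one-atom bridge between C2 and C5.

What sits at the reacting atoms? C2 and C5 are the two bridgeheads; each carries one hydrogen and is a stereocentre as drawn. C1 bears chlorine, and C8 bears a phenyl ring with a methoxy group meta to the point of attachment.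

What do the products look like? One is a six-membered ring with two carbon-carbon double bonds: C2-C1 rises to a double bond, C8-C5 rises to a double bond, and C1-C8 drops to a single bond. The other is carbon monoxide, made of C6 and O4. C6-O4, a double bond in the ketone, is drawn there as a triple bond, with a formal negative charge on C6 and a formal positive charge on O4.

Barriers are told in electronic energy, at B3LYP-D3(BJ)/def2-SVP; no structure was relaxed in a solvent model: each such model acts on the gas-phase geometries as they are; each barrier stands above the reactant at its lowest located minimum.

The barrier of this step is 37.1 kcal/mol in the gas phase, 37.8 kcal/mol in a conductor-like polarizable continuum model of toluene; the shift with the change of medium is +0.7 kcal/mol.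

Among the steps counted for the class, 453 in all, the same change of medium shifts the barrier by +1.1 kcal/mol in the median, and by +0.6 kcal/mol to +1.4 kcal/mol in eight of ten; this step is one of the counted; it lies within that span.

As for a further step of this class, the estimate of the barrier in the conductor-like model of toluene is the value in the gas phase plus 1.1 kcal/mol; the margin that goes with the estimate is 0.5 kcal/mol, the farthest that the span runs from its median; that margin is on the change of medium alone.

With this step's own numbers the rule reads 37.1 kcal/mol plus 1.1 kcal/mol, or 38.2 kcal/mol, while the conductor-like model of toluene gives 37.8 kcal/mol, a distance of 0.4 kcal/mol, inside the margin; had nothing been added, 0.7 kcal/mol would lie between the two.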